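The drawn structure is `[C@@H:8]1([C:5](OC)=O)[CH2:9][CH2:1][N:2](C(=O)c2ccc(Nc3c(C(=O)OCC)nc4c(n3)cccc4)cc2)[C@H:7]([CH2:6]1)[C:4](OC)=[O:3]`. Energies and structures were produced by a neural network potential named OrbMol v2. The walk begins at the ethyl ester, which sits on the pyrazine half of a quinoxaline. The adjacent ring carbon carries a secondary amine nitrogen, and this nitrogen links the quinoxaline to a benzene ring. At the para position of that benzene ring stands an amide carbonyl, whose nitrogen is N2, and here the walk enters the saturated ring. Going round from N2, the ring runs through C1, C9, C8, C6 and C7 and returns to N2. C8 carries a methyl ester through C5. C7 carries another through C4, and it is bonded directly to the amide nitrogen, with C6 as the ring carbon between the substituted positions. What happens here is a piperidine ring leaving its chair. The drawing leaves several questions open. Which ester stands axial in the chair, and which equatorial? Is this chair the lower of the two chair forms? What shape does the ring reach, and does either ester turn along the way? What energy does the passage demand? The shape comes first. C5 on C8 is equatorial and C4 on C7 is axial in the starting chair. Whether this chair is the lower of the two was not computed. From the chair the ring passes to a boat-like form. The total pucker of the ring moves from 0.56 Å through 0.61 Å at the transition state to 0.73 Å. C7-C4 turns as well on the way. Gas-phase electronic energy is meant, counted from the starting minimum, unless said otherwise. The passage from the chair demands an 8.8 kcal/mol barrier in electronic energy. The path started from one initial conformer. On the free-energy scale, the same passage carries a barrier of 9.2 kcal/mol in free energy at 298 K, low modes treated after Grimme. The second minimum sits 4.3 kcal/mol above the first in electronic energy, and the free energy of the step at 298 K comes to 5.1 kcal/mol. The potential approximates ωB97M-V with def2-TZVPD. The boat-like form faces a return barrier of 4.5 kcal/mol in electronic energy. The inverted chair lies beyond this step and was not computed.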